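`FC(F)(F)[C:2]#[N+:9][O-:4].O=[N+]([O-])/[CH:7]=[CH:1]/C1CC1`

Which bonds change when a nitrile oxide bearing a trifluoromethyl group adds across a nitroalkene bearing a cyclopropyl group, and how high is the barrier of that step?

In one partner the trifluoromethyl group sits on C2, C2 is joined to N9 by a triple bond, and N9 is joined to O4 by a single bond, with a formal positive charge on N9 and a formal negative charge on O4. The other partner has one carbon-carbon double bond, C7-C1, with the nitro group on C7 and the cyclopropyl group on C1, and each of these two carbons carries one hydrogen. The reaction as drawn is `FC(F)(F)[C:2]#[N+:9][O-:4].O=[N+]([O-])/[CH:7]=[CH:1]/C1CC1>>O=[N+]([O-])[C@@H:7]1[C:2](C(F)(F)F)=[N:9][O:4][C@H:1]1C1CC1`.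

Reading across the arrow, C2 is bonded to C7, the carbon with the nitro group, and O4 is bonded to C1, the carbon with the cyclopropyl group. Two bonds form, C2-C7 and O4-C1. C7-C1 drops to a single bond, and C2-N9 drops to a double bond, the one double bond of the new ring. The product is a five-membered ring running C7, C2, N9, O4, C1 and back to C7, and the formal charges on N9 and O4 are gone. The trifluoromethyl group stays on C2, the nitro group on C7 and the cyclopropyl group on C1, and the three-membered ring of that group stays intact as drawn. C7 and C1 are stereocentres in the product, each with its hydrogen. At the transition state the reacting atoms C2, N9, O4, C1 and C7 form a ring of five atoms.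

Each number in a solvent rests on single points at the gas-phase geometries, in electronic energy at B3LYP-D3(BJ)/def2-SVP, and is set against the gas phase; the barrier is counted from the complex of the two partners; up to 0.5 kcal/mol counts as about the same. For this step the calculation gives a barrier of 15.9 kcal/mol in the gas phase. Acetonitrile lowers the barrier by 0.6 kcal/mol in the conductor-like model and lowers it by 0.4 kcal/mol in SMD: the second counts as about the same as in the gas phase. C7 and C1 are the two carbons of the double bond of the nitroalkene, and each receives one end of the nitrile oxide unit. Toluene lowers the barrier by 0.3 kcal/mol in the conductor-like model and raises it by 0.4 kcal/mol in SMD: both count as about the same as in the gas phase. The cyclopropyl group on C1 stands at one end of the new bond O4-C1. Acetonitrile and toluene leave the barrier about where the other does, 0.3 kcal/mol apart, both in the conductor-like model. The nitro group on C7 and the trifluoromethyl group on C2 stand at the two ends of the new bond C2-C7. Charges are IAO charges. The labelled atoms are C2, N9 and O4 of the nitrile oxide and C7 and C1 of the nitroalkene, and at them C2-C7 and O4-C1 form, C2-N9 drops to a double bond and C7-C1 drops to a single bond. The labelled atoms bear 0.19 e less charge, whatever its sign, at the transition state than at the reactant end of the path. Of every 100 steps computed alike whose labelled atoms bear over 0.10 e less charge, signs aside, at the transition state, acetonitrile in the conductor-like model lowers the barrier in 31, leaves it about the same in 36 and raises it in 33: this step is one of the 31 with the lower barrier; in SMD acetonitrile leaves this step's barrier about the same.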